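In the alkene `COC[C:9]1=[CH:6]CCC1`, the ring holds five carbon atoms and the double bond joins C9 to C6. C9 carries the methoxymethyl group and no hydrogen, whereas C6 carries one hydrogen and no group besides the ring. The other reactant, `[N-:1]=[N+:4]=[O:5]`, is a chain of three atoms: N1 at one end with the formal negative charge, N4 in the middle with the formal positive charge, and O5 at the other end. Both paths start from these two molecules and make two new bonds; they part over which end of the chain meets which alkene carbon.

On the path drawn as `[N-:1]=[N+:4]=[O:5].COC[C:9]1=[CH:6]CCC1>>COC[C@:9]12CCC[C@H:6]1[O:5][N:4]=[N:1]2`, N1-C9 and O5-C6 form, and the product is `COC[C@]12CCC[C@H]1ON=N2`, with the methoxymethyl-bearing carbon at nitrogen. On the path drawn as `[N-:1]=[N+:4]=[O:5].COC[C:9]1=[CH:6]CCC1>>COC[C@@:9]12CCC[C@@H:6]1[N:1]=[N:4][O:5]2`, O5-C9 and N1-C6 form, and the product is `COC[C@@:9]12CCC[C@@H:6]1[N:1]=[N:4][O:5]2`, with the methoxymethyl-bearing carbon at oxygen. On both paths C6-C9 drops to a single bond, and O5-N4 drops to a single bond as well.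

How far along is each transition state? How high is the barrier on each path? Do the two transition states differ in the progress of their bonds, or in the charge on C6 and C9? And what reaction energy belongs to each product?

Each transition state contains a ring of five reacting atoms. Throughout this discussion, by bond order is meant the Wiberg bond order in the IAO basis, by charge the IAO charge, at B3LYP-D3(BJ)/def2-SVP. Along the two reaction paths, the transition state is early in both paths.

As for the heights of the two saddle points, energies are given in electronic energy at ωB97M-V/def2-TZVP//B3LYP-D3(BJ)/def2-SVP in the gas phase and a barrier is counted from the separated molecules, unless something else is named. Both paths start from the same two molecules, and in the calculation the barrier in electronic energy above the separated molecules at ωB97M-V/def2-TZVP//B3LYP-D3(BJ)/def2-SVP in the gas phase on the methoxymethyl-bearing carbon at nitrogen path, 26.3 kcal/mol, and that on the methoxymethyl-bearing carbon at oxygen path, 26.2 kcal/mol, are about the same. Put as a gap, the barrier in electronic energy above the separated molecules at ωB97M-V/def2-TZVP//B3LYP-D3(BJ)/def2-SVP in the gas phase of the methoxymethyl-bearing carbon at oxygen path and that of the methoxymethyl-bearing carbon at nitrogen path lie 0.1 kcal/mol apart, which counts as about the same. The methoxymethyl-bearing carbon at oxygen path and the methoxymethyl-bearing carbon at nitrogen path lie too close to name a winner.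

What, then, can be compared at the two saddle points? The two paths are about the same in the mean share of their change in bond order that the two forming bonds have made, the charge on O5, the charge on N1 and the synchronicity, all at the transition state. And the two alkene carbons? The calculation assigns -0.07 e on C6 at the transition state of the methoxymethyl-bearing carbon at nitrogen path and 0.00 e on C9. The rival transition state carries -0.13 e on C6 at the transition state of the methoxymethyl-bearing carbon at oxygen path and 0.06 e on C9.

The products of the two paths carry O5 on C6 in one case and on C9 in the other. For these products, the reaction energy in electronic energy between the separate, relaxed molecules of the two sides at ωB97M-V/def2-TZVP//B3LYP-D3(BJ)/def2-SVP in the gas phase on the methoxymethyl-bearing carbon at nitrogen path, -17.9 kcal/mol, and that on the methoxymethyl-bearing carbon at oxygen path, -18.6 kcal/mol, are about the same. One further pair of barriers remains: the barrier in electronic energy above the separated molecules at B3LYP-D3(BJ)/def2-SVP in the gas phase on the methoxymethyl-bearing carbon at nitrogen path, 20.6 kcal/mol, and that on the methoxymethyl-bearing carbon at oxygen path, 20.4 kcal/mol, are about the same.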